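The forecaster's first thought concerned an acyl group on a cationic pyridine ring and an alcohol beside an acetate: `c12c(C(F)(F)F)cccc2c(c(C(Nc2nccs2)=O)c([C@@H]([OH:5])CCC)n1)O.[n+:6]1(ccc(cc1)N1CCCC1)[C:3](C(C)C)=O.O=C(C)[O-:1]>>c1(O)c(c([C@H](CCC)[O:5][C:3](=O)C(C)C)nc2c1cccc2C(F)(F)F)C(Nc1sccn1)=O.CC(=O)[OH:1].N1(CCCC1)c1cc[n:6]cc1`. In kind, the step is an acyl transfer from an acyl pyridinium ion to an alcohol, with a carboxylate taking the proton. In the reactants C3 is the carbonyl carbon of the isobutyryl group and is bonded to the positively charged N6; O5 bears H5, and O1 carries the negative charge of the acetate. The forecaster was shown the structures, the changing bonds, the method and what was asked, and no number.

The forecaster reasoned that O5 should attack C3 while the acetate removed H5 through O1. It pictured the reactants as a tight ion pair. The forecaster argued that acetate would be a far stronger base in the gas phase, so proton removal should be well along when O5 reached C3. The forecaster concluded that H5 should sit closer to O1 than to O5. It thought the carbonyl strongly electrophilic, but the pyrrolidine group should reduce this somewhat. The isopropyl branch next to C3 should impede the approach of the alcohol. The electron-poor ring should also make the hydroxyl oxygen less nucleophilic. The forecaster reasoned that the ion pair would have to reorganise and that the partners would have to approach each other, and both demands should add to the barrier. The forecaster expected the O5-C3 bond to be clearly longer than a finished single bond at the saddle point, because it judged the nucleophile strong and the acyl group reactive.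

The structures and energies rest on the neural network potential OrbMol v2. The potential was built to copy ωB97M-V with def2-TZVPD. The electronic energies were corrected by a small network taught on similar steps at the potential's target DFT level. Counting starts at the path's first minimum, with gas-phase electronic energy; at the start of the path the molecules form one complex. The step as drawn has a -16.1 kcal/mol reaction energy, between the two end minima, where the products lie together as one complex. For the climb to the transition state, the computation finds a 25.6 kcal/mol barrier. The blind guess of 14.0 kcal/mol for the barrier proved 11.6 kcal/mol too low. One arrangement and conformer of the partners was followed, and a lower one may exist.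

The geometry of the saddle point comes next. GFN2-xTB provided the Wiberg bond orders. On the side of the bonds that break, the saddle point has C3-N6 with a bond order of 0.77 at the transition state and O5-H5 with a bond order of 0.25. On the side of the bonds that form, the same structure has O5-C3 with a bond order of 0.40 and H5-O1 with a bond order of 0.58.

The reactants show a C3-N6 length of 1.46 Å at the start of the path and an O5-H5 distance of 0.99 Å at the reactant end of the path. The computed saddle point has C3-N6 measuring 1.57 Å in the transition structure and an O5-H5 distance of 1.38 Å at the transition state. The new bond at C3 appears in the product with O5-C3 of length 1.35 Å in the path's last minimum. The saddle point has O5-C3 at 1.89 Å. The guess of 1.75 Å for O5-C3 was 0.14 Å too short. The acetic acid among the products shows H5-O1 at 1.03 Å at the path's product end. The saddle point has H5-O1 measuring 1.10 Å. The guess of 1.10 Å for H5-O1 came out right to the printed digit. The electronic energies contain no zero-point energy, and a hydrogen moves in this step. Not drawn is a hydrogen bond at the end, from the former H5 to N6. Not drawn is a hydrogen bond at all three points, from a hydrogen on nitrogen that stays on its atom to an oxygen (two bonds from O1). At the end of this path the pyridine has left the carbon; a shallow tetrahedral adduct on the way is not ruled out at the reference level.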